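Question: for the step `C[C@@]12C[O:5][C@@H:1]1[CH2:6]2>>CC1([CH3:6])C[O+:5]=[C-:1]1`, say which bonds change, how they change along the path, where the transition state lies and what the barrier is.

Start with the drawn reactant, `C[C@@]12C[O:5][C@@H:1]1[CH2:6]2`. C1 is a ring carbon that carries H1 and is bonded to the ring oxygen O5 and to the methylene carbon C6. C1, C6 and the quaternary carbon that bears the methyl group make up a three-membered ring. C1, O5, a further methylene group and the same quaternary carbon make up a four-membered ring, so the two rings share one bond. In the product, `CC1([CH3:6])C[O+:5]=[C-:1]1`, the three-membered ring is gone. C6 has become a second methyl group on the quaternary carbon, and C1 is drawn with a negative formal charge beside a positively charged O5. Together with C1-O5 going from single to double, three bonds account for this as drawn. C6-C1 breaks. C1-H1 breaks. C6-H1 forms. The three reacting atoms C1, C6 and H1 form a ring of three atoms at the transition state.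

What would one expect from the structures alone? The forecaster reasoned that two strong bonds are traded for a divalent carbon, so the cost of the step should be large. It thought that donation from the oxygen lone pair and the opening of the three-membered ring would soften that cost. The forecaster judged that the product would stand high above the reactant, so the transition state should look like the product and come late. On the sequence, the forecaster pictured the ring bond C6-C1 lengthening first and the hydrogen moving only afterwards, that is a path in two stages through one transition state. Within the transfer itself it expected C1-H1 to loosen before C6-H1 builds up, since the hydrogen would leave a centre turning divalent and would arrive at a carbon that would still have to pyramidalise.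

Now follow the path. Two conventions come in here: the bond orders are of Wiberg's kind, in the IAO basis, and what follows is electronic energy at B3LYP-D3(BJ)/def2-SVP in the gas phase wherever nothing else is named, with each barrier counted from the minimum at the reactant end of the path.

The place to look is the triangle of C1, C6 and H1 at the top of the profile, where the hydrogen stands between its two carbons. The calculation gives the following state of the triangle: at 41% of the stretch of the path in which the bonds change the electronic energy at B3LYP-D3(BJ)/def2-SVP in the gas phase is 55.0 kcal/mol above the minimum at the reactant end of the path, with C6-H1 at 1.37 Å (bond order 0.40), C1-H1 at 1.31 Å (0.53), C6-C1 at 1.92 Å (0.53). As for the position of this point on the path, the transition state lies at 41% of the stretch of the path in which the bonds change. On that matter, the blind forecast that the transition state would be late does not hold: judged by how far the bond changes have come, the transition state is central.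

How do the three bonds share out the path? According to the calculation, C6-C1 is half changed at 43% of the stretch of the path in which the bonds change, and C1-H1 is half changed at 43% of that stretch. For the new bond, C6-H1 is half changed at 44% of that stretch. On the shape of the path, the blind forecast that the path would run in two stages does not hold: along the path the bonds change in one stage. On the sequence within the hydrogen transfer, the forecast that C1-H1 would change before C6-H1 along the path stays open: the calculation does not settle it.

Next look at the product end, where C6 should be read as a methyl carbon and C1 as a carbon with two neighbours. There the calculation finds that at 99% of the stretch of the path in which the bonds change the electronic energy at B3LYP-D3(BJ)/def2-SVP in the gas phase is 36.3 kcal/mol above the minimum at the reactant end of the path, with C6-H1 at 1.11 Å (bond order 0.92), C1-H1 at 2.12 Å (0.04), C6-C1 at 2.26 Å (0.09).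

That leaves the height of the step. The calculation gives a 55.0 kcal/mol barrier in electronic energy above the minimum at the reactant end of the path at B3LYP-D3(BJ)/def2-SVP in the gas phase. On the same geometries, the second level gives a 54.0 kcal/mol barrier in electronic energy above the minimum at the reactant end of the path at ωB97M-V/def2-TZVP//B3LYP-D3(BJ)/def2-SVP in the gas phase. On the height, the blind forecast of 45.0 kcal/mol for the barrier in electronic energy above the minimum at the reactant end of the path at B3LYP-D3(BJ)/def2-SVP in the gas phase came out 10.0 kcal/mol too low.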